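Here is my molecule. `c1cc(F)[c:5]([cH:4]c1F)[NH:7][C:2]([c:3]1sc2c(c1N)ccc(-c1ccc(cc1)OC)n2)=[O:6]` I start at the methoxy group on a benzene ring. That ring bonds to a pyridine ring, fused to a thiophene ring. One thiophene carbon carries an amino group, and the next is C3, beside the ring sulfur. C3 holds C2, and O6 sits on C2. C2 bonds to N7, which carries H7 and C5. C5 belongs to a second benzene ring, with one fluorine next to C5 and another next to C4. My moving part is C2-N7. No bond forms or breaks: this is a rotation around the carbon-nitrogen bond of an N-aryl amide. I have one place to look. The origin of both energies and geometries is OrbMol v2, a neural network potential. A blind forecast had the drawing, the kind of step and a note on the starting form, and no number.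

The forecaster took C2-N7 for a secondary amide bond and reasoned that turning it broke the overlap between the nitrogen lone pair and the carbonyl. It judged the barrier somewhat lower than in a simple alkyl amide, as the fluorinated ring shared that lone pair and the amino-substituted thiophene fed the carbonyl. At the saddle, it reasoned, the lone pair could conjugate with the aryl ring. It took the start as the favoured form, with the aryl ring almost in the amide plane and the amino group holding O6 throughout. At the end it pushed the aryl ring against the thienyl side, twisting it and costing contacts, and called this form clearly higher. At the saddle it looked for C2-N7 to lengthen as the double-bond character went.

Now the calculation. I want the geometry first. C5 and H7 trade places: C5 is on the side of O6 before the turn, H7 after the turn. The torsion O6-C2-N7-H7 runs from about 175° before the turn to 71° at the transition state and to about 10° after the turn. The dihedral angle O6-C2-N7-C5 reads -62° in the transition structure, against about 0° before the turn and about -150° after the turn. At the transition state C5 and H7 straddle the carbonyl plane and lean toward O6. C2-N7 runs from 1.37 Å through 1.45 Å in the transition state to 1.38 Å. The guess for the axis at the transition state, 1.43 Å, was 0.02 Å too short. The sum of the three bond angles at N7 is 360° before the turn, about 340° at the saddle and 357° after the turn. The twist about N7-C5 (zero when flat) goes from about 5° before the turn to about 35° at the transition state and to about 25° after the turn. C2-O6 passes from 1.23 Å through 1.22 Å in the transition state to 1.23 Å. Before the turn C2-C3 is 1.46 Å, at the transition state 1.43 Å, after the turn 1.46 Å. OrbMol v2 was fitted to ωB97M-V/def2-TZVPD. Now I turn to the energies. Energies are gas-phase electronic energy, measured from the starting form. The path passes through a saddle point 11.5 kcal/mol above the start. The path started from one initial conformer. The guess for the barrier, 15.5 kcal/mol, turned out 4.0 kcal/mol too high. The step ends 5.2 kcal/mol above its start. For the end minus the start the forecast stood at 5.0 kcal/mol, 0.2 kcal/mol too low. I also note a return barrier of 6.3 kcal/mol. Only one of the two ways over the top was computed.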